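The question is what an ethylthio group in place of a methyl group does to the barrier and to the transition state when this bicyclic ring system loses dinitrogen.

The ethylthio member is `CCS[C@H]1C[C@@H:6]2[CH:2]=[N:5][C@@:7]1(C)[N:3]=[N:8]2`, and the methyl member is `C[C@H]1C[C@@H:6]2[CH:2]=[N:5][C@@:7]1(C)[N:3]=[N:8]2`. In both, C7 bears a methyl group, N5, N3 and the ring carbon that carries the varied group. C6 bears a hydrogen, N8, C2 and a ring methylene. N3 and N8 form the double-bonded bridge between C7 and C6, and C2 is double-bonded to N5. The varied group therefore stands on no reacting atom: its ring carbon is bonded to C7 and keeps all its own bonds. Nothing else differs between the two members.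

The step as drawn for the ethylthio member is `CCS[C@H]1C[C@@H:6]2[CH:2]=[N:5][C@@:7]1(C)[N:3]=[N:8]2>>CCS[C@H]1C[CH:6]=[CH:2][N:5]=[C:7]1C.[N:8]#[N:3]`. C7-N3 and N8-C6 break, and N3 and N8 leave as dinitrogen. C6-C2 rises to a double bond, C7-N5 rises to a double bond, N3-N8 rises to a triple bond, and C2-N5 drops to a single bond. The organic product of the ethylthio member is `CCS[C@H]1CC=CN=C1C`, a six-membered ring.

The forecaster reasoned that C7-N3 would stretch ahead of N8-C6 and that C7 would carry partial positive character. It argued that a carbon-sulfur bond beside that carbon would be a good donor. Polarizable sulfur should lend further help to the neighbouring carbon. The methyl group would offer no such neighbour. The forecaster concluded that the ethylthio member would have the lower barrier, and it guessed a definite size for the gap.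

What follows is electronic energy at ωB97M-V/def2-TZVP on geometries from B3LYP-D3(BJ)/def2-SVP in the gas phase wherever nothing else is named, with each barrier counted from the reactant at its lowest located minimum. On the direction of the effect, the blind forecast that the ethylthio member would have the lower barrier does not hold: the barrier in electronic energy above the reactant at its lowest located minimum at ωB97M-V/def2-TZVP//B3LYP-D3(BJ)/def2-SVP in the gas phase for the ethylthio member, 12.1 kcal/mol, is higher than that for the methyl member, 10.6 kcal/mol. The blind forecast of 1.5 kcal/mol for the gap by which the ethylthio member would lie below the other, both barriers taken in electronic energy above the reactant at its lowest located minimum at ωB97M-V/def2-TZVP//B3LYP-D3(BJ)/def2-SVP in the gas phase, came out 3.0 kcal/mol too large. The barrier in electronic energy above the reactant at its lowest located minimum at ωB97M-V/def2-TZVP//B3LYP-D3(BJ)/def2-SVP in the gas phase of the ethylthio member lies 1.5 kcal/mol above that of the methyl member.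

Now to the transition state of each member. Bond orders are Wiberg bond orders in the IAO basis, at B3LYP-D3(BJ)/def2-SVP. The carbon bearing the changed group is bonded to C7. The bonds to ask about are therefore C7-N3, then N8-C6. N8-C6 and C7-N3 are about equally far along at the transition state of the ethylthio member, and N8-C6 and C7-N3 are about equally far along at the transition state of the methyl member. Across the pair, the two members are about the same in the mean share of their change in bond order that the two breaking bonds have made, the share of its change in bond order that C7-N3 has made, the share of its change in bond order that N8-C6 has made and the synchronicity, all at the transition state. As for the place of this point on the path, the transition state is early in both members.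

The step ends with the separated ring product and dinitrogen, and there the reaction energy in electronic energy between the separate, relaxed molecules of the two sides at ωB97M-V/def2-TZVP//B3LYP-D3(BJ)/def2-SVP in the gas phase for the methyl member, -34.5 kcal/mol, is higher than that for the ethylthio member, -35.7 kcal/mol. The pair of barriers appears once more on the geometry's own method, where the barrier in electronic energy above the reactant at its lowest located minimum at B3LYP-D3(BJ)/def2-SVP in the gas phase for the methyl member, 7.1 kcal/mol, is lower than that for the ethylthio member, 8.6 kcal/mol.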